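`[Cl:1][C:9][Cl:7].COC(=O)CC(C)(C)[C:5]#[CH:3]`

C3 is the terminal carbon of the triple bond and carries one hydrogen. C5, the other carbon of that bond, is joined to a quaternary carbon bearing two methyl groups and a methylene group, and the methylene group leads on to the methyl ester. C9 is the carbene carbon, bonded to Cl1 and Cl7. The reaction as drawn is `[Cl:1][C:9][Cl:7].COC(=O)CC(C)(C)[C:5]#[CH:3]>>COC(=O)CC(C)(C)[C:5]1=[CH:3][C@:9]1([Cl:1])[Cl:7]`. As drawn, from left to right, this step is an addition of a singlet carbene to an alkyne (a cyclopropene forms). Two bonds form, C9-C3 and C9-C5, and C3-C5 is drawn triple on the left and double on the right. The ring of the product has three members.

The forecaster reasoned that the two chlorines would make C9 strongly electrophilic, while the alkyne would be electron-rich enough to react with it. The forecaster judged the ester-bearing chain too remote to conjugate with the triple bond. It expected a height above that of a simple alkene because an alkyne pi bond should be held more tightly and be less polarizable. The forecaster argued that C9-C3 would form ahead of C9-C5 because C3 would be the unhindered end and C5 would better support positive character through its attached alkyl carbon. It expected C9-C5 to close as the ring snapped shut with no intermediate, so that the path would run in one stage. The forecaster concluded that ring formation would release enough energy to give a transition state resembling the reactants, which would make it early.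

Turning to the calculation, the path is followed along C9-C3 and C9-C5. What follows is electronic energy at B3LYP-D3(BJ)/def2-SVP in the gas phase, with each barrier counted from the complex of the two partners, wherever nothing else is named. The bond orders are of Wiberg's kind, in the IAO basis and the charges are IAO charges. The atoms to watch are C9, C3 and C5: at 2% of the stretch of the path in which the bonds change, the electronic energy at B3LYP-D3(BJ)/def2-SVP in the gas phase is 0.9 kcal/mol above the complex of the two partners, with C9-C3 at 2.84 Å (bond order 0.09), C9-C5 at 2.66 Å (0.08).

Where does the transition state lie? The transition state comes at 35% of the stretch of the path in which the bonds change. The blind forecast that the transition state would be early holds: early or late is judged here by the bond orders: on average the two forming bonds have come 23% of their way at the transition state (early under 40%, late over 60%), which makes it early; the place on the way, in per cent of the stretch, is a second measure.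

Do C9-C3 and C9-C5 change together or one after the other? At the transition state, C9-C5 and C9-C3 are about equally far along. The blind forecast that C9-C3 would change before C9-C5 along the path has the numbers leaning against it: past the transition state they put C9-C5 ahead, though not by enough on every measure for a firm call.

How high is the climb? The climb comes out as a 5.2 kcal/mol barrier above the complex of the two partners, in electronic energy at ωB97M-V/def2-TZVP//B3LYP-D3(BJ)/def2-SVP in the gas phase. The profile along the path has a 2.4 kcal/mol barrier above the complex of the two partners, in electronic energy at B3LYP-D3(BJ)/def2-SVP in the gas phase. The blind forecast of 8.0 kcal/mol for the barrier in electronic energy above the complex of the two partners at B3LYP-D3(BJ)/def2-SVP in the gas phase came out 5.6 kcal/mol too high. The shape of the profile: the blind forecast that the path would run in one stage holds: the path has a single stage.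

Then C9-C3 and C9-C5 once again: at 77% of the stretch of the path in which the bonds change, the electronic energy at B3LYP-D3(BJ)/def2-SVP in the gas phase is 20.6 kcal/mol below the complex of the two partners, with C9-C3 at 2.04 Å (bond order 0.77), C9-C5 at 1.52 Å (0.95). From the point at 77% of that stretch the energy has 49.2 kcal/mol yet to fall to the minimum at the product end of the path. The step has a reaction energy that comes to -69.8 kcal/mol between the minima at the two ends of the path, in electronic energy at B3LYP-D3(BJ)/def2-SVP in the gas phase.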